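`CC[n:3]1[n:6][c:1](-c2ccccc2Cl)[o:2][c:9]1=O`

An ethyl group sits on N3 and an ortho-chlorophenyl ring sits on C1 in the step as drawn: `CC[n:3]1[n:6][c:1](-c2ccccc2Cl)[o:2][c:9]1=O>>CC[N-:3][N+:6]#[C:1]c1ccccc1Cl.O=[C:9]=[O:2]`. As drawn, from left to right, this step is a loss of carbon dioxide from a 1,3,4-oxadiazol-2(3H)-one to a nitrile imine.

On the left stands one molecule, a five-membered ring made of two neighbouring nitrogens, one oxygen and two carbons. C9 is the carbonyl carbon of that ring, with an unlabelled oxygen doubly bonded to it outside the ring. The ring oxygen O2 links this carbon to C1, the carbon that bears the aryl group. On the right stand two molecules. The small one is carbon dioxide, built from C9, O2 and the unlabelled oxygen. The other is an open chain, the nitrile imine, with N3, N6 and C1 in a row.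

Two bonds break, C1-O2 and N3-C9. They are the ring bonds on either side of the C9-O2 link, and breaking both opens the ring at two places. No two atoms that are unbonded on the left are bonded on the right. C9-O2 rises to a double bond. C1-N6 is drawn double on the left and triple on the right. N3 carries no formal charge on the left, while on the right it carries a negative one and N6 a positive one. The ethyl group therefore stands on the negatively charged end of the chain, and the aryl ring stands on the carbon end of the triple bond, with its chlorine on the ring position next to the point of attachment.

In this class one molecule becomes two; a reaction energy here is the product side's energy less the reactant side's, taken between the separate, relaxed molecules of the two sides; everything here is at B3LYP-D3(BJ)/def2-SVP in the gas phase, the geometries and harmonic frequencies too; free energies are for ideal gases at 298.15 K, each species at 1 atm. A correction of -15.9 kcal/mol leads from this step's reaction energy of 45.8 kcal/mol in electronic energy to 29.9 kcal/mol in free energy. -13.3 kcal/mol is the entropy term by itself: splitting one molecule into two trades vibration for translation and rotation; the rest of the correction, -2.6 kcal/mol, is zero-point energy and thermal enthalpy. Taking every class together, over 8,144 computed steps in which one molecule becomes two, none larger than 24 non-hydrogen atoms, the middle one of the corrections is -15.1 kcal/mol; four in five stay between -17.1 kcal/mol and -13.3 kcal/mol; a step of an unknown class can go by this: take 15.1 kcal/mol off its electronic reaction energy, give or take 2.0 kcal/mol. The margin is too narrow for some kinds of splitting, though, which take off about 18 kcal/mol. For the 111 steps counted in this class alone the correction has a median of -16.4 kcal/mol and spans -16.9 kcal/mol to -15.7 kcal/mol in four cases of five; the step told here stands inside that range. For a further step of the class: take 16.4 kcal/mol off its electronic reaction energy to obtain the one in free energy; margin 0.7 kcal/mol (how far that range reaches from its median); neither margin says how accurate a reaction energy is at this level: each measures the spread of the correction. Here the rule by the count of molecules yields 30.7 kcal/mol and the calculation 29.9 kcal/mol: a gap of 0.8 kcal/mol, inside that rule's margin of 2.0 kcal/mol. By the class's rule the estimate is 45.8 kcal/mol less 16.4 kcal/mol, or 29.4 kcal/mol: a gap of 0.5 kcal/mol to the computed 29.9 kcal/mol, inside that rule's margin of 0.7 kcal/mol; here the class's rule comes nearer.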